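`C/[CH:5]=[CH:1]/[CH:3]=[CH:6]\[C:2](c1ccco1)=[C:8]=O`

One bond has to be made, C8-C5, and none has to be broken, in the reaction `C/[CH:5]=[CH:1]/[CH:3]=[CH:6]\[C:2](c1ccco1)=[C:8]=O>>C[C@H:5]1[CH:1]=[CH:3][CH:6]=[C:2](c2ccco2)[C:8]1=O`. As drawn, from left to right, this step is a six-electron ring closure of a dienylketene to a cyclohexa-2,4-dienone. The reactant is an open chain. At one end stands the ketene carbon C8, doubly bonded to oxygen and to C2, and C2 bears a furyl group and is joined to C6. The chain then runs through the double bond between C6 and C3, the single bond C3-C1 and the double bond between C1 and C5, and C5 carries a methyl group and a hydrogen. Across the C6-C3 double bond, C1 and C2 stand cis as drawn; across the C1-C5 double bond, the methyl group and C3 stand trans. In the product, C8-C5 closes a six-membered carbon ring. C8 is now a ketone carbon, and C5 is a stereocentre bearing the methyl group and a hydrogen. C2-C6 and C3-C1 each rise to a double bond; C8-C2, C6-C3 and C1-C5 each drop to a single bond. On geometries from B3LYP-D3(BJ)/def2-SVP throughout: electronic energies in the gas phase, with barriers from the reactant at its lowest located minimum. From B3LYP-D3(BJ)/def2-SVP to B3LYP-D3(BJ)/def2-TZVP this step's barrier goes from 7.1 kcal/mol to 8.7 kcal/mol: by +1.6 kcal/mol. Its class, 115 steps computed alike, has a median of +1.3 kcal/mol for that change, with eight of ten from +0.9 kcal/mol to +1.8 kcal/mol: this step lies inside that span. What to allow for on a next step of this class computed alike: 0.5 kcal/mol around the barrier at B3LYP-D3(BJ)/def2-SVP with the class's median added, as in eight of ten or more of these steps. This step's own barriers, 7.1 kcal/mol at B3LYP-D3(BJ)/def2-SVP and 8.7 kcal/mol at B3LYP-D3(BJ)/def2-TZVP, differ by 1.6 kcal/mol; with the median added the sum reads 8.4 kcal/mol and misses by 0.3 kcal/mol: within the allowance. The 115 steps counted do not include this step.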